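Question: what happens to the bonds of the bicyclic reactant in the step `C[C:7]1=[C:4](C(F)(F)F)[C@H:10]2[C:9](=O)[O:5][C@@H:3]1[CH:8]=[CH:2]2>>O=[C:9]=[O:5].C[c:7]1[cH:3][cH:8][cH:2][cH:10][c:4]1C(F)(F)F`, and which molecules does it give?

C10-C9 and C3-O5 are the two bonds that have to break, and no bond forms between atoms that are unjoined in the reactant. The step drawn here, read from left to right, is a retro-Diels-Alder loss of carbon dioxide from the bicyclic adduct of a 2-pyrone and an alkyne. The reactant is a bicyclic lactone with C3 and C10 as its bridgeheads, each bearing one hydrogen and each a stereocentre as drawn. Three bridges of two atoms span them: C7 and C4, C8 and C2, O5 and C9. C4-C7 and C2-C8 are drawn as double bonds, C9 carries the carbonyl oxygen, C7 bears a methyl group and C4 a trifluoromethyl group. With C10-C9 and C3-O5 broken, C9 and O5 leave the ring system as carbon dioxide, and O5-C9 rises to a double bond. The other product is a benzene ring made up of C3, C8, C2, C10, C4 and C7, with the methyl group and the trifluoromethyl group on neighbouring ring atoms. C10-C2, C10-C4, C8-C3 and C3-C7, drawn single in the reactant, are bonds of that benzene ring in the product, as are C4-C7 and C2-C8. C3 and C10 are stereocentres no longer.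

A reaction energy here is the product side's energy less the reactant side's, taken between the separate, relaxed molecules of the two sides; throughout this class one molecule becomes two; the geometries, the harmonic frequencies and the energies all come from one level, B3LYP-D3(BJ)/def2-SVP in the gas phase. This step's reaction energy is -47.5 kcal/mol in electronic energy and -49.6 kcal/mol with zero-point energy: a correction of -2.1 kcal/mol. Every vibration keeps some energy even at absolute zero, its zero-point energy; one molecule ends as two, so some vibrations have turned into free motion, and the product side holds less zero-point energy. Across all classes, over 8,144 computed steps in which one molecule becomes two (none larger than 24 non-hydrogen atoms), the corrections centre on a median of -3.8 kcal/mol, with four in five between -5.0 kcal/mol and -2.4 kcal/mol; where no class is known, take 3.8 kcal/mol off the electronic reaction energy and keep a margin of 1.4 kcal/mol. Counting this class alone, 367 steps give a median correction of -2.1 kcal/mol, four in five between -2.4 kcal/mol and -1.6 kcal/mol; this step lies inside that range. On a further step of the class the estimate of the reaction energy with zero-point energy is its electronic reaction energy less 2.1 kcal/mol, give or take 0.5 kcal/mol, as far as that range reaches from the median; both margins are on the correction between the two kinds of energy, neither on the level's own error. On this step the coarser rule gives -51.3 kcal/mol against -49.6 kcal/mol computed: 1.7 kcal/mol apart, outside the coarser rule's margin of 1.4 kcal/mol. With the class's median, -47.5 kcal/mol less 2.1 kcal/mol, the estimate for this step, -49.6 kcal/mol, meets the computed value to the tenth; here the class's rule comes nearer.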